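Start with what is drawn: `C/[CH:6]=[CH:9]/[CH:7]=[CH:2]/C.FC[CH:3]=[O:4]>>C[C@@H:6]1[CH:9]=[CH:7][C@H:2](C)[O:4][C@@H:3]1CF`. The diene `C/[CH:6]=[CH:9]/[CH:7]=[CH:2]/C` has a methyl group on each end, on C6 and on C2. The aldehyde `[O:4]=[CH:3]CF` has its carbonyl carbon C3 joined to a methylene, and that methylene holds the fluorine. In the other member the aldehyde is `[O:4]=[CH:3]Cc1ccoc1`, and the same methylene holds a 3-furyl ring. Two bonds form, C6-C3 and C2-O4, and they close a six-membered ring with the oxygen in it. C9-C7 rises to a double bond, while C6-C9, C7-C2 and C3-O4 each drop to a single bond. The diene is the same in both members. The changed group hangs on the methylene, and that methylene is next to C3, a reacting atom.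

The forecaster reasoned that the fluorine would pull electron density away from the methylene and through it from C3. That should lower the acceptor orbital of the carbonyl. A more electron-poor aldehyde should then react with a lower barrier, since the diene was expected to donate into the carbonyl. The furan ring, behind its saturated carbon, would be neutral or mildly donating and would leave that orbital where it was. The forecaster expected the fluoro member to have the lower barrier, and it guessed a definite size for the gap.

Energies are given in electronic energy at ωB97M-V/def2-TZVP//B3LYP-D3(BJ)/def2-SVP in the gas phase and a barrier is counted from the separated molecules, unless something else is named. Ordering of the two members: the blind forecast that the fluoro member would have the lower barrier holds: the barrier in electronic energy above the separated molecules at ωB97M-V/def2-TZVP//B3LYP-D3(BJ)/def2-SVP in the gas phase for the fluoro member, 19.9 kcal/mol, is lower than that for the 3-furyl member, 21.6 kcal/mol. The blind forecast of 2.0 kcal/mol for the gap by which the fluoro member would lie below the other, both barriers taken in electronic energy above the separated molecules at ωB97M-V/def2-TZVP//B3LYP-D3(BJ)/def2-SVP in the gas phase, came out 0.3 kcal/mol too large, which counts as a hit. From the fluoro member to the 3-furyl member, the barrier in electronic energy above the separated molecules at ωB97M-V/def2-TZVP//B3LYP-D3(BJ)/def2-SVP in the gas phase of the 3-furyl member lies 1.7 kcal/mol above that of the fluoro member.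

Now each member's transition state. Note on terms: by bond order is meant the Wiberg bond order in the IAO basis, at B3LYP-D3(BJ)/def2-SVP. The methylene stands next to C3. The bond to ask about next is C6-C3, then C2-O4, and after those how evenly the two change. The two members are about the same in the C6-C3 distance, the C2-O4 distance, the mean share of their change in bond order that the two forming bonds have made and the synchronicity, all at the transition state. As for the place of the saddle point on the path, the transition state is central in both members. Where the step ends, in the product ring: the reaction energy in electronic energy between the separate, relaxed molecules of the two sides at ωB97M-V/def2-TZVP//B3LYP-D3(BJ)/def2-SVP in the gas phase for the fluoro member, -29.8 kcal/mol, is lower than that for the 3-furyl member, -28.0 kcal/mol. Last, to set beside the barriers at the start of these notes: the barrier in electronic energy above the separated molecules at B3LYP-D3(BJ)/def2-SVP in the gas phase for the fluoro member, 14.0 kcal/mol, is lower than that for the 3-furyl member, 16.5 kcal/mol.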